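`F[C:2]1=[C:6](Cl)[C:9](=[O:7])[C:1](=[O:8])[O:4]1>>[O+:8]#[C-:1].F[C:2](=[O:4])[C:6](Cl)=[C:9]=[O:7]`

`Fc1ccc([C:2]2=[C:6](Cl)[C:9](=[O:7])[C:1](=[O:8])[O:4]2)cc1>>[O+:8]#[C-:1].Fc1ccc([C:2](=[O:4])[C:6](Cl)=[C:9]=[O:7])cc1`

The pair shown is made of two reactions of a single class: from left to right as drawn, a loss of carbon monoxide from a furan-2,3-dione to an alpha-oxoketene each time.

Common to the fluoro member and the 4-fluorophenyl member is a five-membered ring on the left-hand side, one molecule in each reaction. Its ring atoms are C1, C9, C6, C2 and O4; C1 carries O8, C9 carries O7, and C6 carries a chlorine atom. The right-hand side of each reaction is two molecules: carbon monoxide, made of C1 and O8, and an open-chain alpha-oxoketene, in which C6 links C2 to C9. The bonds O4-C1 and C1-C9 break. With both gone, the ring is open and C1 stands apart with O8. The right-hand side has no connection between atoms that is absent on the left-hand side; what it has in their place are multiple bonds between atoms already joined. O4-C2 rises to a double bond, C9-C6 rises to a double bond, and C1-O8 rises to a triple bond. C6-C2 drops to a single bond.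

The one group that is changed stands on C2: a fluorine atom in the fluoro member, and a 4-fluorophenyl group, joined through a carbon of its benzene ring, in the 4-fluorophenyl member. On both sides it therefore sits on an atom whose bonds change, next to C6; on the left-hand side it is also next to O4, and on the right-hand side C2 is a carbonyl carbon with O4 as its oxygen. The fluorine of the 4-fluorophenyl group lies further off, on the benzene ring opposite the point of attachment.

One definition serves both members: right-hand side less left-hand side, taken between the separate, relaxed molecules of the two sides; which member has the lower, that is the more negative, reaction energy is said only for differences above 1.0 kcal/mol; the reaction energies compared come from the single level B3LYP-D3(BJ)/def2-SVP, for the gas phase; the structures of reactants and products were optimised once, at B3LYP-D3(BJ)/def2-SVP, and their harmonic frequencies come from that level too; each free energy is that of ideal gases at 1 atm and 298.15 K; where one molecule becomes two, vibration is traded for the free motion of a further molecule, and the entropy so gained puts the reaction energy in free energy below the electronic one. In electronic energy the reaction energy of the fluoro member is 8.6 kcal/mol and that of the 4-fluorophenyl member 29.0 kcal/mol: a difference of 20.4 kcal/mol, and the fluoro member lies lower. Taken in free energy, the reaction energy is -6.5 kcal/mol in the fluoro member's case and 13.3 kcal/mol in the 4-fluorophenyl member's; the two differ by 19.8 kcal/mol, with the fluoro member the lower. On paper, the 4-fluorophenyl member's reaction forwards and the fluoro member's backwards add up to an exchange, whose energy is the 4-fluorophenyl member's reaction energy less the fluoro member's. On going from electronic energy to free energy the reaction energy of the fluoro member shifts by -15.1 kcal/mol, the one of the 4-fluorophenyl member by -15.7 kcal/mol; the difference between the two changes by 0.6 kcal/mol, from +20.4 kcal/mol to +19.8 kcal/mol. In this class, where 341 pairs of 235 reactions are counted, one reaction energy shifts by 15.7 kcal/mol and a pair's difference by 0.3 kcal/mol (median sizes); in eight pairs out of ten the difference changes by 0.6 kcal/mol at most; of 196 pairs with a lower member in electronic energy, that member is still the lower in free energy in 188, the other one in none, and the call is too close in 8; this pair was itself counted. On a further pair from this class, take the difference in free energy to be its value in electronic energy: within 0.6 kcal/mol of that value eight times out of ten; the lower member stays the lower in 188 of 196 pairs that can be ranked; the 0.3 kcal/mol of a difference compares with 15.7 kcal/mol for a reaction energy on its own: at least double; agreement between the two settings is counted; the accuracy of the harmonic treatment is a separate matter. In this pair the difference changes by 0.6 kcal/mol, within the rule's 0.6 kcal/mol; the ranking is the same both times: the fluoro member lies lower in electronic energy and in free energy.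

How often such an estimate holds was counted on some computed cases of the class; for further cases it may hold less often.

B3LYP-D3(BJ)/def2-SVP puts the electronic reaction energies too high: on the same geometries ωB97M-V/def2-TZVP gives +2.3 kcal/mol for the fluoro member and +20.5 kcal/mol for the 4-fluorophenyl member.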